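`[Au+:4]<-1(<-[C:5](#[C:1]1C)c1c([NH:2]CCCC)[nH]c(nc1N)=O)<-[C:3]1N(C(C)C)C=CN1C(C)C`

What stays the same on both sides is the six-membered ring with its amino group, its ring hydrogen and its carbonyl, along with the butyl group on N2 and the methyl group on C1. The step you asked about runs like this: `[Au+:4]<-1(<-[C:5](#[C:1]1C)c1c([NH:2]CCCC)[nH]c(nc1N)=O)<-[C:3]1N(C(C)C)C=CN1C(C)C>>[Au:4]([C:5]1c2c(N)nc(=O)[nH]c2[N@@H+:2](CCCC)[C:1]=1C)<-[C:3]1N(C=CN1C(C)C)C(C)C`

Energies and coordinates are those of OrbMol v2, which is a neural network potential. Arrows in the drawing mark ligand atoms that lend electrons to the metal, and arrows from neighbouring carbons stand for one side-on hold. In the starting complex Au4 holds a diisopropyl imidazolylidene carbene, and the alkyne C5-C1 is the other ligand on Au4. C5 is the alkyne carbon bonded to the ring, and C1 is the one bonded to the methyl group. N2 is bonded to the ring carbon next to the one that holds C5. What happens here is the attack of an ortho heteroatom on an aryl alkyne bound to gold. As the drawing has it, C1-N2 forms while Au4-C1 breaks. In the end form, N2 holds the butyl group, a hydrogen, C1 and its ring carbon, and a new five-membered ring joins C5, C1, N2 and the ring carbons between them. Au4 stays on C3 and C5. The complex is a singly charged cation, computed without a counterion.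

The drawing gives connections alone, and the questions it leaves open concern the shape at three points. How far has N2 come towards C1 at the top? C1-N2 moves from 2.21 Å at the top to 1.52 Å at the finish. When does gold let go of C1? Au4-C1 runs from 2.20 Å at the outset to 2.73 Å at the top and to 3.03 Å at the finish. How does gold settle onto C5? At the outset Au4-C5 is 2.37 Å, at the top 2.09 Å, at the finish 2.05 Å. What happens to the alkyne link? C5-C1 measures 1.27 Å at the top, against 1.24 Å at the outset and 1.34 Å at the finish. How does the angle at C5 open? The angle Au4-C5-C1 is 66° at the outset, 106° at the top and 126° at the finish. And the angle at Au4? The angle C3-Au4-C5 passes from 177° at the top to 179° at the finish.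

Now the energies. OrbMol v2 imitates ωB97M-V/def2-TZVPD; a small network taught at this level on like steps corrected the electronic energies. Zero-point energy is left out of the electronic energies. Counting starts at the starting form, with gas-phase electronic energy, unless said otherwise. The step has to cross a barrier that comes to 29.2 kcal/mol in electronic energy, and it carries a barrier that comes to 31.7 kcal/mol in free energy (298 K, one atmosphere, Grimme's treatment of low modes). The barrier belongs to a single initial conformer. Counted from the start, the final form is 10.5 kcal/mol higher in electronic energy. The correction enters the electronic energy only, and the thermal terms are the potential's own. In free energy at 298 K the end lies at 16.1 kcal/mol against the start. The remaining steps of the cycle were not computed.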